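`[H]/[N:7]=[CH:1]/[CH:6]=[CH:8]\[NH2:10].[H]/N=[CH:9]\N`

The groups at the reacting atoms can be read off the drawing. C8 carries an amino group through N10 and one hydrogen; N7, at the other end of the same chain, is an imine nitrogen with one hydrogen; C9 carries H9, an imine nitrogen and an amino nitrogen: `[H]/[N:7]=[CH:1]/[CH:6]=[CH:8]\[NH2:10].[H]/N=[CH:9]\N>>[H]/N=[C:9](\N)[CH:8](/[CH:6]=[CH:1]\[NH2:7])[NH2:10]`.

A class here gathers steps in which the same bonds change; in this step a carbon-carbon bond forms, a hydrogen-nitrogen bond forms, a carbon-hydrogen bond breaks, a carbon-carbon single bond becomes a double bond, a carbon-carbon double bond becomes a single bond and a carbon-nitrogen double bond becomes a single bond; its fellow members are steps that start from two molecules, from a public data set, recomputed here. The class takes in which changing bonds share an atom and leaves out all else in a structure; in size the members go up to 9 non-hydrogen atoms.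

What is each molecule? The first is an open chain running N7, C1, C6, C8, N10, with C1-N7 and C6-C8 as its two double bonds. The second is formamidine, with C9 as its only carbon.

Which bonds change? C9-C8 forms and joins the two molecules. H9 passes from carbon to nitrogen: C9-H9 breaks and N7-H9 forms. Along the chain, C6-C8 drops to a single bond, C1-C6 rises to a double bond and C1-N7 drops to a single bond.

What shape does the saddle point take? Six of the seven named atoms form a ring there, and the other labelled atom lies outside it.

What is new in the product? C8 is now a saturated carbon bearing N10, one hydrogen, C6 and C9, and N7 is now an amino nitrogen bearing the former H9.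

Gas phase, electronic energies, barriers from the separated molecules; the geometries come from B3LYP-D3(BJ)/def2-SVP.

+0.2 kcal/mol: by so much this step's barrier moves from M06-2X/def2-TZVP, 41.7 kcal/mol, to ωB97M-V/def2-TZVP, 41.9 kcal/mol. Of its class 51 steps are computed alike: for them that move has a median of +0.7 kcal/mol, and eight of ten lie between -0.1 kcal/mol and +1.1 kcal/mol: this step lies inside that span. Here the allowance outweighs the class's median move, +0.7 kcal/mol; for a next step computed alike expect the barrier at ωB97M-V/def2-TZVP within 0.8 kcal/mol of its barrier at M06-2X/def2-TZVP plus the class's median: eight of ten or more of the counted steps lay inside. For this step the sum of 41.7 kcal/mol and the median is 42.4 kcal/mol; the barrier at ωB97M-V/def2-TZVP is 41.9 kcal/mol, 0.5 kcal/mol away, within the allowance; without the median the distance is 0.2 kcal/mol; here the barrier at M06-2X/def2-TZVP taken as it is lies nearer than the sum. This step is itself among the 51 steps counted.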